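A: Begin with what the forecaster could see. It had the two drawn structures, `C/[C:5](O)=[C:9](/C)[C@H:6](N)[OH:2]` going to `C/C(=C\N)C(C)(O)O`, the list of bonds that change, and the method. It had no energy, no distance and no bond order.

B: And what do the drawings alone say?

A: O2 is a hydroxyl oxygen on C6, the carbon that also bears the amino group. C6 is joined to C9, and C9 is doubly bonded to C5, which carries the other hydroxyl group. In the product O2 stands on C5. C5-O2 forms and C6-O2 breaks. C5-C9 drops to a single bond and C6-C9 rises to a double bond. The reacting atoms form a ring of four atoms at the saddle point.

B: How did the forecaster get from there to a barrier?

A: The forecaster reasoned that a hydroxyl shift across three carbons should be costly, since the oxygen would have to be partly bonded to two carbons that are not neighbours. It expected poor overlap in such an arrangement. The forecaster argued that the amino group could feed electron density into C6 as the oxygen departs, and that the hydroxyl group on C5 should make the alkene receptive to the incoming oxygen. It expected negative charge to gather on O2 and positive charge to spread over nitrogen, C6, C9 and C5. The forecaster concluded that this help would bring the cost down, yet it still expected a demanding step.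

B: What about the place of the saddle point on the path?

A: The forecaster judged the two ends to be close in stability. It therefore expected a transition state near the middle, with O2 about equally distant from both carbons, and it guessed that the forming bond would be a touch the longer of the two.

B: Then to the geometry. Where does O2 stand with respect to C5?

A: The optimised saddle point has a C5-O2 distance of 2.22 Å at the transition state. On that contact, the forecast of 2.05 Å for C5-O2 came out 0.17 Å too short.

B: And the bond that O2 is leaving?

A: That bond starts from a C6-O2 distance of 1.44 Å at the reactant end of the path. The calculation then finds a C6-O2 distance of 2.19 Å at the transition state. The forecast of 1.95 Å for C6-O2 came out 0.24 Å too short.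

B: Distances are one gauge. How far has the bonding itself changed?

A: A convention is needed here: the charges are IAO charges and the bond orders are of Wiberg's kind, in the IAO basis, at B3LYP-D3(BJ)/def2-SVP. By that gauge C6-O2 has covered 70% of the way to its product bond order at the transition state, while C5-O2 has covered 26% of the way to its product bond order.

B: What of the two bonds as a pair?

A: In the calculation the two forming and breaking bonds have made 48% of their change in bond order on average. As to the location of the saddle point, the blind forecast that the transition state would be central holds: this is a central transition state.

B: Does O2 carry charge as it crosses?

A: The oxygen has -0.56 e on O2 at the reactant end of the path and -0.84 e on O2 at the transition state.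

B: That leaves the height. How is it counted?

A: For the energies, what follows is electronic energy at ωB97M-V/def2-TZVP on geometries from B3LYP-D3(BJ)/def2-SVP in the gas phase wherever nothing else is named, with each barrier counted from the minimum at the reactant end of the path. The step releases energy overall, with a reaction energy in electronic energy between the minima at the two ends of the path at ωB97M-V/def2-TZVP//B3LYP-D3(BJ)/def2-SVP in the gas phase that comes to -9.0 kcal/mol. At this level, the step is more downhill than the forecaster expected when it judged the two ends close in stability.

B: And the climb to the four-membered ring?

A: The computed path shows a barrier in electronic energy above the minimum at the reactant end of the path at ωB97M-V/def2-TZVP//B3LYP-D3(BJ)/def2-SVP in the gas phase that comes to 47.6 kcal/mol. Against this figure, the blind forecast of 40.0 kcal/mol for the barrier in electronic energy above the minimum at the reactant end of the path at ωB97M-V/def2-TZVP//B3LYP-D3(BJ)/def2-SVP in the gas phase came out 7.6 kcal/mol too low.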